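`CC[c:1]1o[cH:8][cH:5][cH:6]1.C[C:4](C=O)=[CH2:7]>>CC[C@:1]12O[C@H:8]([CH:5]=[CH:6]1)[CH2:7][C@@:4]2(C)C=O`

`Cl[c:1]1o[cH:8][cH:5][cH:6]1.C[C:4](C=O)=[CH2:7]>>C[C@:4]1(C=O)[C@@:1]2(Cl)O[C@H:8]([CH:5]=[CH:6]2)[CH2:7]1`

The two reactions shown share their class: either one, taken from left to right as drawn, is a Diels-Alder reaction.

Same in the ethyl member and the chloro member: one left-hand molecule carries a methyl group and a formyl group on C4, with a methylene end at C7 and a C4-C7 double bond. The other left-hand molecule is a furan in both, a five-membered ring of one oxygen and the carbons C1, C6, C5 and C8. Its oxygen stands between C1 and C8, and its double bonds are C1-C6 and C5-C8. Each right-hand side is one bicyclic molecule. Two bonds form, C1-C4 and C8-C7, and they close a six-membered carbon ring through C1, C6, C5, C8, C7 and C4, with the furan oxygen as a bridge between C1 and C8. No bond breaks outright. C4-C7 drops to a single bond, as do C1-C6 and C5-C8, and C6-C5 rises to a double bond. The one group that is changed sits on C1: an ethyl group in the ethyl member, a chlorine atom in the chloro member. So on both sides it stands directly on an atom whose bonds change. On the left, C1 is a furan ring carbon bonded to the oxygen and C6; on the right, it is a bridgehead bonded to the oxygen, C6 and C4.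

Gas phase and electronic energy are common to the four reaction energies; right-hand side less left-hand side, taken between the separate, relaxed molecules of the two sides: that is either member's reaction energy; lower means further towards the negative; at 1.0 kcal/mol or less apart, two reaction energies are too close to call; the structures of reactants and products were optimised once, at B3LYP-D3(BJ)/def2-SVP, and both levels use them.

At M06-2X/def2-TZVP, -7.1 kcal/mol is computed as the reaction energy of the ethyl member, -9.9 kcal/mol as that of the chloro member; the chloro member's reaction energy is the lower of the two, by 2.8 kcal/mol.

At ωB97M-V/def2-TZVP the ethyl member shows a reaction energy of -11.0 kcal/mol, the chloro member one of -14.0 kcal/mol; the difference comes to 3.0 kcal/mol, and the lower value belongs to the chloro member.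

On paper, the chloro member's reaction forwards and the ethyl member's backwards add up to an exchange, whose energy is the chloro member's reaction energy less the ethyl member's.

Between M06-2X/def2-TZVP and ωB97M-V/def2-TZVP the shifts in reaction energy are -3.9 kcal/mol for the ethyl member, -4.1 kcal/mol for the chloro member: the difference goes from -2.8 kcal/mol to -3.0 kcal/mol, a change of 0.2 kcal/mol.

From 3,823 reactions of this class 3,579 pairs were formed and counted: the median sizes are 2.6 kcal/mol for the shift of a reaction energy and 0.2 kcal/mol for the change of a difference; in eight pairs out of ten the change stays at 0.4 kcal/mol or less; 2,149 pairs can be ranked at M06-2X/def2-TZVP, and at ωB97M-V/def2-TZVP the ranking is unchanged in 2,058, reversed in none and lost, as too close, in 91; this pair is part of that count.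

Given a further pair from this class, take the difference at ωB97M-V/def2-TZVP to be its value at M06-2X/def2-TZVP: within 0.4 kcal/mol of that value eight times out of ten; the lower member stays the lower in 2,058 of 2,149 pairs that can be ranked; single reaction energies are shifted at least twice as much, 2.6 kcal/mol against 0.2 kcal/mol in the median; the accuracy of either level is not what these counts test.

Carried over unchanged, this pair's difference would be off by 0.2 kcal/mol, within the 0.4 kcal/mol allowed; at M06-2X/def2-TZVP as at ωB97M-V/def2-TZVP, the lower reaction energy belongs to the chloro member.

How often such an estimate holds was counted on some computed cases of the class; for further cases it may hold less often.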